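The forecaster had the two drawn structures, the list of bonds that change, and the level and medium of the calculation to come. It had no energy, no distance and no bond order.

What do the drawings show? The reactant `CC1(C)O[CH:1]=[CH:8][C:6]1(O)[OH:5]` is a five-membered ring with one ring oxygen. C6 carries two hydroxyl groups and is joined to C8, and C8 is doubly bonded to C1, which is bound to the ring oxygen. In the product `CC1(C)O[CH:1]([OH:5])[CH:8]=[C:6]1O` the hydroxyl oxygen O5 stands on C1. C6-O5 breaks, C1-O5 forms, C1-C8 drops to a single bond and C6-C8 rises to a double bond. No hydrogen changes its place. The reacting atoms C1, C8, C6 and O5 make up a ring of four atoms at the transition state.

How high would the barrier be? The forecaster reasoned that a shift of a closed-shell group across three atoms should be costly in itself. It pictured a hydroxide-like oxygen bridging a developing allyl cation. The forecaster argued that both ends of that unit bear an oxygen substituent, and it thought that their lone pairs would steady the positive charge on C6 and C1. The barrier was therefore expected to lie below that of an unsubstituted allylic shift.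

Where would the saddle point lie, and at what distances? The forecaster judged reactant and product to be close in stability, and it concluded that the transition state should be central. It expected O5 to bridge both carbons at distances beyond a normal bond, with C6-O5 the shorter of the two.

The distances come next. In the reactant minimum the calculation has a C6-O5 distance of 1.41 Å at the reactant end of the path. At the saddle point the optimised structure has a C1-O5 distance of 2.31 Å at the transition state. The forecast of 2.15 Å for C1-O5 is 0.16 Å shorter than the calculated value. The bond that opens shows a C6-O5 distance of 2.33 Å. For this second contact, the forecast of 2.05 Å for C6-O5 is 0.28 Å shorter than the calculated value.

How far has each bond come? A word on the measures: the charges are IAO charges and the bond orders are of Wiberg's kind, in the IAO basis, at B3LYP-D3(BJ)/def2-SVP. By these measures C1-O5 has made 24% of its change in bond order at the transition state, and C6-O5 has made 75% of its change in bond order. Over the pair, the two forming and breaking bonds have made 49% of their change in bond order on average. On the place of the saddle point along the path, the blind forecast that the transition state would be central holds: the saddle point is central.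

What does O5 carry while it is bound to neither carbon? The computed values are a charge of -0.54 e on O5 at the reactant end of the path and a charge of -0.85 e on O5 at the transition state.

The height of the climb remains. As a convention, unless something else is named, an energy here is an electronic energy at ωB97M-V/def2-TZVP on geometries from B3LYP-D3(BJ)/def2-SVP in the gas phase, and a barrier is counted from the minimum at the reactant end of the path. The two minima are separated by a 0.4 kcal/mol reaction energy in electronic energy between the minima at the two ends of the path at ωB97M-V/def2-TZVP//B3LYP-D3(BJ)/def2-SVP in the gas phase. For the shift of O5 the calculation gives a barrier in electronic energy above the minimum at the reactant end of the path at ωB97M-V/def2-TZVP//B3LYP-D3(BJ)/def2-SVP in the gas phase that comes to 63.0 kcal/mol. The blind forecast of 38.0 kcal/mol for the barrier in electronic energy above the minimum at the reactant end of the path at ωB97M-V/def2-TZVP//B3LYP-D3(BJ)/def2-SVP in the gas phase lies 25.0 kcal/mol under the calculated value.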